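`CN1[CH2:8][CH:5]=[C:7](Oc2ccccc2)[CH2:1]1`

Look at the drawing before you think about any energy, and start with the atoms that will react. C8 and C1 are the two ring carbons bonded to the nitrogen, and that nitrogen carries a methyl group. Each of these carbons carries two hydrogens, and the reacting ones are called H8 on C8 and H1 on C1. What lies next to them? C8 has C5 as its other ring neighbour, and C1 has C7. C7 bears the phenoxy group, and C5-C7 is the ring double bond as drawn. Now read the whole step: `CN1[CH2:8][CH:5]=[C:7](Oc2ccccc2)[CH2:1]1>>Cn1[cH:8][cH:5][c:7](Oc2ccccc2)[cH:1]1.[H][H]`. On the right you find the ring again, with the methyl group still on its nitrogen and the phenoxy group still on C7, beside a molecule of dihydrogen.

The step drawn here, read from left to right, is a loss of dihydrogen from a five-membered ring (a 1,4-elimination across the ring).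

Which bonds must change? H8-C8 breaks, C1-H1 breaks, and H8-H1 forms. You will want to follow these three. For what comes, by bond order is meant the Wiberg bond order in the IAO basis, by charge the IAO charge.

Now ask yourself what such a step should look like from the structures alone. A forecaster was given just this much, and its reasoning is worth following. The forecaster reasoned that the electrons could shift around a cycle in one motion, with a single transition state and no intermediate. It reasoned that the two breaking bonds were symmetric about the nitrogen, so that neither should lead. The phenoxy group on C7 was thought to be too remote to favour either side. The forecaster expected the two carbon-hydrogen bonds to stretch together and the new bond between the hydrogens to form in concert with them. It pictured a transition state near the middle of the path. The forecaster reasoned that both carbon-hydrogen bonds must be largely broken before the new bond paid anything back.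

Keep those thoughts in mind and walk along the path with the calculation. For the energies you meet on the way, energies are given in electronic energy at B3LYP-D3(BJ)/def2-SVP in the gas phase, unless something else is named, and a barrier is counted from the minimum at the reactant end of the path.

Three distances deserve your eye at every point: the gap H8-H1, and the two bonds H8-C8 and C1-H1. Begin near the start of the stretch and read off where the two hydrogens stand.

At 5% of the stretch of the path in which the bonds change the electronic energy at B3LYP-D3(BJ)/def2-SVP in the gas phase is 23.0 kcal/mol above the minimum at the reactant end of the path, with H8-H1 at 1.67 Å (bond order 0.05), H8-C8 at 1.20 Å (0.85), C1-H1 at 1.20 Å (0.84).

Where along the stretch do you meet the transition state? The transition state lies at 36% of the stretch of the path in which the bonds change. And how high is it? The calculation gives a barrier in electronic energy above the minimum at the reactant end of the path at B3LYP-D3(BJ)/def2-SVP in the gas phase that comes to 47.0 kcal/mol. Beside it stands a barrier in electronic energy above the minimum at the reactant end of the path at ωB97M-V/def2-TZVP//B3LYP-D3(BJ)/def2-SVP in the gas phase that comes to 49.8 kcal/mol. The blind forecast of 52.0 kcal/mol for the barrier in electronic energy above the minimum at the reactant end of the path at B3LYP-D3(BJ)/def2-SVP in the gas phase was 5.0 kcal/mol too high.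

What about the place of that transition state, judged from the bonds? The blind forecast that the transition state would be central holds: judged by how far the bond changes have come, the transition state is central. Compare the two carbon-hydrogen bonds at that point, and you see that at the transition state, C1-H1 and H8-C8 are about equally far along.

Now take the whole stretch and ask how the bonds move against one another. The blind forecast that the two bonds would change together along the path holds: along the path H8-C8 and H8-H1 change together. The remaining pairs tell you the same kind of thing: along the path C1-H1 and H8-C8 change together, and along the path C1-H1 and H8-H1 change together.

You can also ask, bond by bond, where the change reaches its midpoint. H8-C8 is half changed at 37% of the stretch of the path in which the bonds change, and C1-H1 is half changed at 37% of that stretch. For the new bond, H8-H1 is half changed at 41% of that stretch.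

How many stages does the path have? The blind forecast that the path would run in one stage holds: along the path the bonds change in one stage.

Move on past the transition state and look once more at the gap H8-H1, then at the two carbons that are giving up their hydrogens.

At 49% of the stretch of the path in which the bonds change the electronic energy at B3LYP-D3(BJ)/def2-SVP in the gas phase is 42.5 kcal/mol above the minimum at the reactant end of the path, with H8-H1 at 0.91 Å (bond order 0.64), H8-C8 at 1.65 Å (0.27), C1-H1 at 1.66 Å (0.26).

At 49% of that stretch the path is not yet at its end: the energy there lies 36.8 kcal/mol above the minimum at the product end of the path. The calculation sets the step as a whole at a reaction energy of 5.7 kcal/mol in electronic energy between the minima at the two ends of the path at B3LYP-D3(BJ)/def2-SVP in the gas phase.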